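The bonds at issue in `[CH3:6][OH:3].C[C@@H](c1ccccc1Cl)[CH:1]=[O:5]>>[CH2:6]=[O:3].C[C@@H](c1ccccc1Cl)[CH2:1][OH:5]` are H6-C1 and H3-O5, which form, and H6-C6 and O3-H3, which break. As drawn, from left to right, this step is an uncatalysed transfer of two hydrogens from an alcohol to a carbonyl group. The alcohol is methanol, `[CH3:6][OH:3]`: C6 carries three hydrogens, H6 among them, and O3 carries H3. The carbonyl partner is the aldehyde `C[C@H]([CH:1]=[O:5])c1ccccc1Cl`. Its C1 carries one hydrogen and is joined to a stereocentre, a carbon that bears a methyl group, a hydrogen and a benzene ring; that ring has a chlorine on the carbon next to the point of attachment. O5 carries no hydrogen, and both molecules are neutral as drawn. In the products, C1-O5 drops to a single bond and C6-O3 rises to a double bond. C1 now bears two hydrogens, the former H6 being the new one, and O5 bears the former H3, which makes `C[C@H](CO)c1ccccc1Cl` a primary alcohol; C6 and O3 end up in formaldehyde, `C=O`. The two barriers are taken from the separated molecules; one level serves throughout, B3LYP-D3(BJ)/def2-SVP in the gas phase, for geometries and harmonic frequencies too; in this class two molecules meet at the saddle point. The energy that vibrations keep at absolute zero, the zero-point energy, differs between starting point and saddle point: that difference is added to the electronic barrier. The electronic barrier of this step, 20.4 kcal/mol, becomes 18.2 kcal/mol with zero-point energy: the correction amounts to -2.2 kcal/mol. Over 131 counted steps of the class: a median correction of -2.4 kcal/mol, -2.9 kcal/mol to -2.0 kcal/mol for four in five; this step's correction lies inside that range. With 2.4 kcal/mol taken off, the electronic barrier met the barrier with zero-point energy within 0.5 kcal/mol in at least four of five counted steps; the same serves for a further step of the class. 20.4 kcal/mol less 2.4 kcal/mol leaves 18.0 kcal/mol; computed: 18.2 kcal/mol; the gap, 0.2 kcal/mol, lies inside the margin.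

How often such an estimate holds was counted on some computed cases of the class; for further cases it may hold less often.

With the geometries unchanged, a better level, ωB97M-V/def2-TZVP, gives this step an electronic barrier of 29.8 kcal/mol.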